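In `C/[N+:6]([CH2-:3])=[CH:4]/C#N.FC(F)(F)C(F)(F)[CH:2]=[CH2:1]>>C[N:6]1[CH2:3][CH2:1][C@@H:2](C(F)(F)C(F)(F)F)[C@@H:4]1C#N` two bonds have to be made, C4-C2 and C3-C1, and no bond between two atoms is cut outright. C2-C1 drops to a single bond, and the ring atoms of the product are joined by single bonds throughout. As drawn, from left to right, this step is a 1,3-dipolar cycloaddition of an azomethine ylide to an alkene.

On the left stand two molecules. The ylide, `[CH2-:3]/[N+:6](C)=[CH:4]\C#N`, has a reacting core of three heavy atoms: C3, N6 and C4. C3 is a methylene end and bears the formal negative charge. N6 bears the formal positive charge and a methyl group, and that group has no bond on the list of changes. C4 is a methine carbon, joined to N6 by the drawn double bond, and it carries one hydrogen and a cyano group. The alkene, `[CH2:1]=[CH:2]C(F)(F)C(F)(F)F`, has a terminal methylene carbon, C1, doubly bonded to C2. C2 carries one hydrogen and a pentafluoroethyl group, so the carbon next to C2 in that chain holds two fluorine atoms and the carbon beyond it holds three.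

Each new bond joins an end of the ylide to an end of the alkene. C3, the methylene end of the ylide, meets C1, the methylene end of the alkene. C4, the end with the cyano group, meets C2, the end with the pentafluoroethyl group. The two substituted carbons thus become neighbours.

The product, `C[N:6]1[CH2:3][CH2:1][C@@H:2](C(F)(F)C(F)(F)F)[C@@H:4]1C#N`, is a saturated five-membered ring, with N6, C3, C1, C2 and C4 in that order around it. N6 keeps its methyl group and carries no formal charge, and C3 carries none either. C3 and C1 are two methylene carbons side by side. C2 and C4 each keep one hydrogen and their substituent, the pentafluoroethyl group on C2 and the cyano group on C4, so these two groups stand on adjacent ring atoms. C4 is also bonded to N6 in the ring. Both C2 and C4 are drawn as stereocentres, with their configuration specified. The saddle point of this step has the endo shape.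

Counted from the complex of the two partners, the energies are electronic, at B3LYP-D3(BJ)/def2-SVP in the gas phase; how far a bond has come is measured by the share made of its change in Wiberg bond order from end to end of the path. The barrier comes to 3.3 kcal/mol, the reaction energy to -46.7 kcal/mol. The saddle point in numbers: C4-C2 2.56 Å (bond order 0.20) and C3-C1 2.32 Å (bond order 0.31). There the two forming bonds have come 23% of their way on the mean; in its class, 258 steps computed alike, the median is 27% and eight of ten lie between 20% and 30%: this step lies inside that span. Halved at the median of their reaction energies, -43.0 kcal/mol, these steps show a median of 26% at the saddle points of the more downhill half and of 27% in the other half: within a point of each other: in this class the two halves do not part; this step is of the more downhill half. Beside two other classes computed alike, from the most downhill on, each with its median reaction energy and the median of how far the bonds have come at its saddle points: this step's own class, 258 steps: -43.0 kcal/mol, 27%; 43 steps of the kind a 4 pi electrocyclic ring closure of a pentadienyl cation: -19.5 kcal/mol, 29%; 42 steps of the kind a Chugaev elimination: +2.6 kcal/mol, 45%. In this step's class the bonds have come within 7 points of the class's median in eight of ten or more of the steps: so much to allow for on a next step of the class. For steps much like this one the more reliable ωB97M-V/def2-TZVP puts the reaction energy about 8 kcal/mol lower than B3LYP-D3(BJ)/def2-SVP does, which would make it about -55 kcal/mol for this step. At ωB97M-V/def2-TZVP the median reaction energy for this step's class would be about -52 kcal/mol in place of -43.0 kcal/mol.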